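Put yourself where the forecaster stood. It could see the structures and the bonds that change, and it was told what to estimate. What could it not see? Any number from the calculation. Here is the reaction as it was shown: `O(CC(=O)N1N=C(S[C@@H]1c1ccccc1)Nc1ccccc1)[c:8]1c(cc[cH:7][cH:2]1)Cl.[CH3:5]>>C(O[C:8]1[C@@H:2]([CH3:5])[CH:7]C=CC=1Cl)C(=O)N1[C@H](SC(=N1)Nc1ccccc1)c1ccccc1`. As drawn, the step is an addition of a small carbon radical to a ring carbon of a six-membered aromatic ring.

What can you read off the drawing? The substrate has a six-membered aromatic ring carrying a chlorine and an ether oxygen. C8 bears that oxygen, and C2 is the ring carbon beside it, bonded to C7 and C8 and carrying one hydrogen. The methyl radical brings C5. Which bond forms? C2-C5, and no other bond is drawn as forming or breaking. In the product, C2 carries both the methyl group and its hydrogen, and C7 is drawn as the radical carbon.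

So how did the forecaster argue? The forecaster reasoned that the new carbon-carbon bond would more than pay for what the ring gives up. That should make the step clearly exothermic, with an early, reactant-like transition state. The forecaster judged the methyl radical to be nearly neutral in polarity, so substituents should matter only slightly. It reasoned from the barrier it would expect for a plain benzene ring. The forecaster thought the ether oxygen could offer a small extra stabilisation through its lone pair. It expected a weak attraction from the remote heterocycle as well. Both should trim the benzene figure slightly. The forecaster expected a long C2-C5 bond at such an early transition state.

Now to the calculation. The zero is the isolated molecules, with gas-phase electronic energy. The energies and geometries were produced by a neural network potential, OrbMol v2.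

How high is the step? The calculation yields a barrier of 8.5 kcal/mol. The blind forecast of 7.0 kcal/mol for the barrier came out 1.5 kcal/mol too low. And the overall energy change? Here you have a reaction energy of -15.2 kcal/mol between the isolated, relaxed molecules of both sides. The barrier rests on a single initial conformer.

Turn now to the geometry, and take the two ring bonds at C2, which are C2-C7 and C8-C2. The optimised structures give a C2-C7 length of 1.39 Å at the path's reactant end, alongside a C8-C2 distance of 1.39 Å at the reactant end. Then come a C2-C7 distance of 1.42 Å at the transition state and a C8-C2 distance of 1.42 Å in the transition structure. Then come a C2-C7 distance of 1.50 Å at the path's product end and a C8-C2 distance of 1.50 Å in the path's last minimum.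

What about the new bond? The computed geometries have C2-C5 measuring 1.55 Å at the path's end and a C2-C5 distance of 2.17 Å at the saddle point. The forecast of 2.29 Å for C2-C5 proved 0.12 Å too long. The potential mimics ωB97M-V/def2-TZVPD. A shift fitted to DFT on related steps raised the energy of the separated reactants by four tenths of a kcal/mol.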